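A student asks: what does it take to run `C[C:6](C)=[CH:8][CH:7](O)[C:3](N)=O>>C[C:6](C)([C:3](N)=O)/[CH:8]=[CH:7]/O`?

Let us begin with what is drawn on the left. C7 carries a hydroxyl group and the carboxamide carbon C3, and it is joined to C8. C8 is double-bonded to C6, and C6 carries two methyl groups. Now look on the right. C6 still has its two methyl groups, but C3 is attached to it as well, and the double bond lies between C8 and C7, with the hydroxyl group still on C7. So C3-C6 forms and C7-C3 breaks, while C7-C8 rises to a double bond and C6-C8 drops to a single bond. At the transition state the reacting atoms form a ring of four atoms.

From these structures alone, one would expect C3 to shift across the three-carbon chain. The forecaster reasoned that the reach across three carbons and the lost conjugation in the alkene would make this a hard migration, though it was mistaken about the conjugation: the reactant's alkene, isolated by the saturated C7, has none to lose. It reasoned that the product would not be strongly favoured, so the transition state should be central. The forecaster argued that C7-C3 would have to stretch before C3 could reach C6. It expected the break of C7-C3 to come before the formation of C3-C6, and it pictured a path in two stages with a stretched, allyl-like region between them.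

Now let us walk along the path. Energies are given in electronic energy at B3LYP-D3(BJ)/def2-SVP in the gas phase, unless something else is named, and a barrier is counted from the minimum at the reactant end of the path. Bond orders are Wiberg bond orders in the IAO basis.

Where does the transition state lie? The transition state comes at 52% of the stretch of the path in which the bonds change. The atoms to watch at that point are C3, C6 and C7: at 52% of the stretch of the path in which the bonds change the electronic energy at B3LYP-D3(BJ)/def2-SVP in the gas phase is 87.8 kcal/mol above the minimum at the reactant end of the path, with C3-C6 at 2.36 Å (bond order 0.28), C7-C3 at 2.28 Å (0.36). As for its position, the blind forecast that the transition state would be central holds: the two forming and breaking bonds have made 45% of their change in bond order at the transition state, on average: by that measure (under 40% early, over 60% late) it is central; where it lies on the way, in per cent of the stretch, is another measure.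

How high is this saddle point? The calculation gives a barrier in electronic energy above the minimum at the reactant end of the path at ωB97M-V/def2-TZVP//B3LYP-D3(BJ)/def2-SVP in the gas phase that comes to 92.5 kcal/mol. Beside it stands a barrier in electronic energy above the minimum at the reactant end of the path at B3LYP-D3(BJ)/def2-SVP in the gas phase that comes to 87.8 kcal/mol. The blind forecast of 44.0 kcal/mol for the barrier in electronic energy above the minimum at the reactant end of the path at B3LYP-D3(BJ)/def2-SVP in the gas phase came out 43.8 kcal/mol too low.

Do the two bonds change together or one after the other? The blind forecast that C7-C3 would change before C3-C6 along the path has the numbers leaning in its favour: they put C7-C3 ahead, though not by enough on every measure for a firm call. Bond by bond, C7-C3 reaches half of its change at 47% of the stretch of the path in which the bonds change, and C3-C6 reaches half of its change at 61% of that stretch.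

Next, take the shape of the whole path. The blind forecast that the path would run in two stages does not hold: the path has a single stage.

Now turn to the pair C3 and C6 once more: at 99% of the stretch of the path in which the bonds change the electronic energy at B3LYP-D3(BJ)/def2-SVP in the gas phase is 34.2 kcal/mol above the minimum at the reactant end of the path, with C3-C6 at 1.77 Å (bond order 0.83), C7-C3 at 2.61 Å (0.01). At 99% of that stretch the path is not yet at its end: the energy there lies 29.9 kcal/mol above the minimum at the product end of the path. The step has a reaction energy of 4.3 kcal/mol in electronic energy between the minima at the two ends of the path at B3LYP-D3(BJ)/def2-SVP in the gas phase.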